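The case under discussion is this structure: `Brc1ccc(OCc2ccc(cc2)Cl)c(CN2CCC(O)(CC2)[CH2:8][N:6]2[CH2:3][CH2:4][CH:1]([CH3:7])[CH2:5][CH2:2]2)c1` Starting at the chlorinated benzene ring, a methylene and an ether oxygen lead to another benzene ring, which carries bromine. From that ring a further methylene reaches the nitrogen of a piperidine, whose opposite carbon bears a hydroxyl group and C8. C8 is bonded to N6 of the ring that moves, which runs N6-C2-C5-C1-C4-C3 and returns to N6, with C7 as a methyl group on C1. What happens here is a piperidine ring moving out of its chair. C8 on N6 is equatorial and C7 on C1 is axial in the starting chair. Both geometries and energies were computed with OrbMol v2, which is a neural network potential.

A forecaster weighed the drawing alone. The forecaster started from the familiar cost of taking a saturated ring from its chair over a crest to a twist-boat, then softened that figure slightly, reasoning that the nitrogen at N6 brought shorter bonds, a missing substituent and cheaper torsions. Attention then turned to C7, which was judged to rub against the axial hydrogens at C2 and C3, a penalty already paid at the start and released once the twist-boat carried that methyl group outward. That relief was taken to cut the endpoint substantially and to trim the barrier a little, as part of it would already appear at the crest. C8 was expected to stay roughly equatorial, and the hydroxyl group beside it was pictured donating a weak hydrogen bond to N6, a contact that rotation of the link would largely preserve at a trifling cost. The distant aryl ether was treated as a spectator.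

A chair lies at the start and a boat-like form at the end. Counting starts at the starting minimum, with gas-phase electronic energy. The computation finds a 12.5 kcal/mol barrier. The path started from a single initial conformer. For the barrier the forecast came to 9.0 kcal/mol, 3.5 kcal/mol too low. The second minimum sits 8.6 kcal/mol above the first, which leaves 3.9 kcal/mol for the reverse step. The guess of 3.9 kcal/mol for the end minus the start turned out 4.7 kcal/mol too low. The geometry along the path can be followed at N6 and across the ring. The total of the bond angles around N6 reads 354° at the top, against about 335° in the chair and about 345° in the boat-like form. The ring's puckering amplitude reads 0.60 Å at the top, against 0.57 Å in the chair and 0.72 Å in the boat-like form. The potential imitates ωB97M-V/def2-TZVPD. A chair with an axial group need not be the lower of the ring's two chairs. This is the first leg of a ring inversion; the way on to the other chair was not computed.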